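What can be read off the drawing before anything is assumed? In `C[C@@H:3]1[C:8](=O)[CH:2]=[C:1]1c1ccncc1` the four-membered ring holds C1, C2, C8 and C3. C8 carries the carbonyl oxygen, C3 the methyl group and C1 the 4-pyridyl ring. The partner in the series, `C[C@@H:3]1[C:8](=O)[CH:2]=[C:1]1c1c(F)c(F)c(F)c(F)c1F`, has a pentafluorophenyl ring on C1 and is otherwise the same. The step as drawn is `C[C@@H:3]1[C:8](=O)[CH:2]=[C:1]1c1ccncc1>>C/[CH:3]=[C:1](/c1ccncc1)[CH:2]=[C:8]=O`. C8-C3 breaks, C8-C2 rises to a double bond, C1-C3 rises to a double bond and C2-C1 drops to a single bond, giving a ketene.

Where does the change sit? C1 neither gains nor loses a partner, and it is joined to C3, an end of the bond that breaks. The varied group stands next to a reacting atom.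

What might one expect of that swap? The forecaster reasoned that the 4-pyridyl ring would conjugate equally well in the reactant and the transition state, with its effect on the barrier a wash. The forecaster pictured the pentafluorophenyl ring as twisted and acting through its inductive pull. It reasoned that electrons of the breaking bond would place extra density on C1 in the transition state. The forecaster expected a strongly withdrawing ring at that position to stabilize this density. The forecaster concluded that the pentafluorophenyl member should have the lower barrier. It expected the margin to be small since C1 was a carbon not directly involved in the cleavage.

Barriers are counted from the reactant at its lowest located minimum; unless something else is named they are given in electronic energy, in the gas phase, at ωB97M-V/def2-TZVP//B3LYP-D3(BJ)/def2-SVP. The blind forecast that the pentafluorophenyl member would have the lower barrier does not hold: the barrier in electronic energy above the reactant at its lowest located minimum at ωB97M-V/def2-TZVP//B3LYP-D3(BJ)/def2-SVP in the gas phase for the 4-pyridyl member, 31.3 kcal/mol, is lower than that for the pentafluorophenyl member, 33.7 kcal/mol. On the margin, the blind forecast of 1.2 kcal/mol for the gap by which the pentafluorophenyl member would lie below the other, both barriers taken in electronic energy above the reactant at its lowest located minimum at ωB97M-V/def2-TZVP//B3LYP-D3(BJ)/def2-SVP in the gas phase, came out 3.6 kcal/mol too large.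

How large is the effect, counted from one member to the other? The barrier in electronic energy above the reactant at its lowest located minimum at ωB97M-V/def2-TZVP//B3LYP-D3(BJ)/def2-SVP in the gas phase of the 4-pyridyl member lies 2.4 kcal/mol below that of the pentafluorophenyl member.

What has to be known next is how far the breaking bond has come at each saddle point. The bond orders are of Wiberg's kind, in the IAO basis, at B3LYP-D3(BJ)/def2-SVP. Set side by side, the share of its change in bond order that C8-C3 has made at the transition state of the pentafluorophenyl member, 61%, and that at the transition state of the 4-pyridyl member, 58%, are about the same.

Where does each saddle point stand on the path? The transition state of the 4-pyridyl member is central, while the transition state of the pentafluorophenyl member is late.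

And where does the step end? The reaction energy in electronic energy between the separate, relaxed molecules of the two sides at ωB97M-V/def2-TZVP//B3LYP-D3(BJ)/def2-SVP in the gas phase for the pentafluorophenyl member, 1.3 kcal/mol, and that for the 4-pyridyl member, 0.3 kcal/mol, are about the same.

What do the barriers look like with the energies of the geometry calculation itself? The barrier in electronic energy above the reactant at its lowest located minimum at B3LYP-D3(BJ)/def2-SVP in the gas phase for the 4-pyridyl member, 28.4 kcal/mol, is lower than that for the pentafluorophenyl member, 30.7 kcal/mol.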